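The question is what barrier and what transition state belong to the step `C[CH2:3][C:9](O)(O)[OH:8].O=[C:2]=[O:7]>>O[C:9](O)=[O:8].C[CH2:3][C:2](=O)[OH:7]`. The forecaster could see these structures, the bonds that change, the level and the medium; it could see no number of the calculation. Partner A is `C[CH2:3][C:9](O)(O)[OH:8]`, which bears C3, H8, O8 and C9, and partner B is `O=[C:2]=[O:7]`, which bears C2 and O7. On partner A, C9 carries an ethyl group through C3 and three hydroxyl groups, and one of these is O8 with H8. On partner B, C2 is doubly bonded to two oxygens, and one of them is O7. In the step C3-C9 breaks and C3-C2 forms, while H8-O8 breaks and O7-H8 forms. C9-O8 rises to a double bond and C2-O7 drops to a single bond. The reacting atoms form a ring of six atoms at the transition state.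

The forecaster reasoned that cleaving a carbon-carbon single bond with an alkyl group as the departing fragment would be costly. It expected C3 to have no orbital well prepared for bridging to C2. It expected the two remaining hydroxyl groups to ease the loss of the alkyl group by pushing electron density toward the new double bond at C9. Carbon dioxide should be a weak electrophile at C2, and its linear frame would have to bend. The forecaster concluded that the partial carbon-carbon cleavage would set the barrier, and it guessed a figure from that cost. It thought that the proton transfer would run ahead of the carbon transfer because the hydroxyl group would be acidic and the oxygen of carbon dioxide basic enough. O7-H8 should therefore be well developed at the transition state, and C3-C2 should still be long. The forecaster judged that the transition state would sit near the middle of the path because bond breaking and bond forming at C3 would be roughly balanced and the reaction energy would not be large.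

Now the calculation. The level is ωB97M-V/def2-TZVP//B3LYP-D3(BJ)/def2-SVP in the gas phase and the energies are given in electronic energy, unless something else is named; a barrier is counted from the separated molecules. For the overall change it has a reaction energy of -2.4 kcal/mol in electronic energy between the separate, relaxed molecules of the two sides at ωB97M-V/def2-TZVP//B3LYP-D3(BJ)/def2-SVP in the gas phase. With the saddle point and the minima on both sides kept as optimised at B3LYP-D3(BJ)/def2-SVP, the barrier in electronic energy above the separated molecules in the gas phase comes to 62.9 kcal/mol at B3LYP-D3(BJ)/def2-SVP, 73.2 kcal/mol at M06-2X/def2-TZVP and 73.6 kcal/mol at ωB97M-V/def2-TZVP. The blind forecast of 50.0 kcal/mol for the barrier in electronic energy above the separated molecules at ωB97M-V/def2-TZVP//B3LYP-D3(BJ)/def2-SVP in the gas phase was 23.6 kcal/mol too low. Split over the two partners, the 73.4 kcal/mol of electronic energy to distort partner A, the 23.2 kcal/mol of electronic energy to distort partner B and the electronic interaction energy of -33.7 kcal/mol between them add up to the barrier of 62.9 kcal/mol in electronic energy above the separated molecules at B3LYP-D3(BJ)/def2-SVP in the gas phase.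

Next come the lengths of the four bonds. For the new carbon-carbon bond, the path ends at a C3-C2 distance of 1.52 Å at the product end of the path, and the saddle point has a C3-C2 distance of 2.06 Å at the transition state. The forecast of 2.15 Å for C3-C2 was 0.09 Å too long, which counts as a hit. On the side of the proton, the path closes with an O7-H8 distance of 0.98 Å at the product end of the path, and the saddle point has an O7-H8 distance of 1.52 Å at the transition state. The forecast of 1.25 Å for O7-H8 was 0.27 Å too short. The two bonds that break start from a C3-C9 distance of 1.53 Å at the reactant end of the path and an H8-O8 distance of 0.97 Å. The saddle point has a C3-C9 distance of 2.30 Å at the transition state and an H8-O8 distance of 1.03 Å.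

The remaining question is where the saddle point stands on the path. The path runs in one stage. By bond order is meant the Wiberg bond order in the IAO basis, by charge the IAO charge, at B3LYP-D3(BJ)/def2-SVP. C3-C2 has covered 42% of the way to its product bond order at the transition state, and O7-H8 has covered 20% of the way to its product bond order. C3-C9 has covered 66% of the way to its product bond order, and H8-O8 has covered 23% of the way to its product bond order. The guess that the proton transfer would run ahead of the carbon transfer does not hold: the proton lags behind. On average the four forming and breaking bonds stand at 38% of their change in bond order. The blind forecast that the transition state would be central does not hold: the transition state is early.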